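Take `FC(F)(F)[C:1]#[N+:3][O-:2].N#CC/[N:5]=[CH:4]/c1ccccc1>>N#CC[N:5]1[C:1](C(F)(F)F)=[N:3][O:2][C@@H:4]1c1ccccc1`: the bonds to be made are C1-N5 and O2-C4, and as drawn none has to break. As drawn, from left to right, this step is a 1,3-dipolar cycloaddition of a nitrile oxide to an imine.

The nitrile oxide `[O-:2][N+:3]#[C:1]C(F)(F)F` is a short chain that runs from the trifluoromethyl group through C1 and N3 to O2. C1 carries the trifluoromethyl group and is drawn with a triple bond to N3. N3 bears the formal positive charge, and O2, at the end of the chain, bears the formal negative charge. The imine `N#CC/[N:5]=[CH:4]/c1ccccc1` has its double bond between N5 and C4. C4 carries a phenyl ring and one hydrogen. N5 carries a methylene group, and that methylene carries a cyano group.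

The pairing is carbon end to nitrogen and oxygen end to carbon: C1 bonds to N5, and O2 bonds to C4. C1-N3 is drawn as a triple bond on the left and as a double bond on the right. N5-C4 drops to a single bond. O2-N3 is drawn as a single bond on both sides. The trifluoromethyl group, the phenyl ring and the cyano group have no bond on the list of changes.

The product `N#CC[N:5]1[C:1](C(F)(F)F)=[N:3][O:2][C@@H:4]1c1ccccc1` has a new ring, closed through N5, C1, N3, O2 and C4, and its drawing has lost both formal charges. C1 now bears N5 as well as the trifluoromethyl group. C4 is now a stereocentre, bearing O2, N5, the phenyl ring and its hydrogen.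

Geometries from B3LYP-D3(BJ)/def2-SVP; on them electronic energies in the gas phase, barriers from the separated molecules. This step's barrier is 4.3 kcal/mol at B3LYP-D3(BJ)/def2-SVP and 8.8 kcal/mol at B3LYP-D3(BJ)/def2-TZVP: it moves by +4.5 kcal/mol. Its class, 57 steps computed alike, has a median of +3.1 kcal/mol for that change, with eight of ten from +2.1 kcal/mol to +4.2 kcal/mol: this step lies over the upper end of that span. For a next step of this class computed alike: add the class's median to the barrier at B3LYP-D3(BJ)/def2-SVP and allow for 1.1 kcal/mol: in eight of ten or more of these steps the sum lay that near the barrier at B3LYP-D3(BJ)/def2-TZVP. For this step the sum is 7.4 kcal/mol and the barrier at B3LYP-D3(BJ)/def2-TZVP 8.8 kcal/mol: 1.4 kcal/mol apart, outside the allowance; without the median added the miss is 4.5 kcal/mol; this step is itself among the 57 steps counted.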